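What happens, bond by bond and in energy, in the step `Fc1cccc([C@H:4]2[CH2:8][C:5](C(F)(F)F)=[N:6]2)c1>>Fc1cccc(/[CH:4]=[N:6]\[C:5](C(F)(F)F)=[CH2:8])c1`?

The reactant holds a four-membered ring. C4 carries the fluorophenyl group and one hydrogen, C5 carries the trifluoromethyl group, and C8 is a methylene between them. N6 links C4 and C5, with a single bond to C4 and a double bond to C5.

As drawn, from left to right, this step is a four-electron ring opening of a 1-azetine.

Comparing the two sides, one bond breaks, C8-C4. In the drawing, C8-C5 rises to a double bond and N6-C4 rises to a double bond, while C5-N6 drops to a single bond. The fluorophenyl group stays on C4 and the trifluoromethyl group stays on C5.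

For the questions that follow, by bond order is meant the Wiberg bond order in the IAO basis, by charge the IAO charge, at B3LYP-D3(BJ)/def2-SVP. How long is C8-C4 at the transition state, and how far has it gone toward breaking? How far have C8-C5, N6-C4 and C5-N6 moved? Does either end of the breaking bond take up charge? Where does the saddle point lie between the two sides? How high is the barrier, and where does the step end?

Start with the breaking bond. The optimised structures have a C8-C4 distance of 1.57 Å at the reactant end of the path and a C8-C4 distance of 2.15 Å at the transition state. At the saddle point the calculation finds a C8-C4 bond order of 0.53, and C8-C4 has covered 47% of the way to its product bond order. The neighbouring bonds show a C8-C5 bond order of 1.30, an N6-C4 bond order of 1.29 and a C5-N6 bond order of 1.58.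

Next come the charges at the two ends of the breaking bond. The calculation has a charge of -0.29 e on C8 at the reactant end of the path, then a charge of -0.33 e on C8 at the transition state. The other end shows a charge of 0.02 e on C4 at the reactant end of the path, then a charge of 0.07 e on C4 at the transition state.

As for the position, the transition state is central, and the path runs in one stage.

Now the energy. Barriers are counted from the reactant at its lowest located minimum; unless something else is named they are given in electronic energy, in the gas phase, at ωB97M-V/def2-TZVP//B3LYP-D3(BJ)/def2-SVP. The step has to pass a barrier in electronic energy above the reactant at its lowest located minimum at ωB97M-V/def2-TZVP//B3LYP-D3(BJ)/def2-SVP in the gas phase that comes to 39.2 kcal/mol.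

What does a continuum treatment do to the barrier? Going from the gas phase to the SMD (solvation model based on density) continuum model of acetonitrile at B3LYP-D3(BJ)/def2-SVP, in electronic energy, raises the barrier, counted from the reactant at its lowest located minimum, by 1.2 kcal/mol. Going from the gas phase to the SMD (solvation model based on density) continuum model of toluene at B3LYP-D3(BJ)/def2-SVP, in electronic energy, raises the barrier, counted from the reactant at its lowest located minimum, by 1.1 kcal/mol.

The step ends with a -3.0 kcal/mol reaction energy in electronic energy between the separate, relaxed molecules of the two sides at ωB97M-V/def2-TZVP//B3LYP-D3(BJ)/def2-SVP in the gas phase.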